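The starting structure is `[H]/N=[CH:2]/[C:6](=C)/[N:9]=[N:1]/N`. C6 stands in its middle and bears three groups: the imine carbon C2, a terminal methylene group joined by a double bond, and the nitrogen N9. N9 is drawn with a double bond to N1, and N1 in turn bears the amino group at the end of the chain. C2 carries one hydrogen and its own double bond to the imine nitrogen.

Which bonds change? On both paths C6-C2 breaks and the imine carbon is handed to a nitrogen of the chain. On path 1 the new bond is C2-N9, which gives `[H]/N=[CH:2]/[N:9]([N:1]=[NH2+])[C-:6]=C`, drawn with a negative formal charge on C6 and a positive one on the terminal nitrogen. On path 2 the new bond is C2-N1, which gives `[H]/N=[CH:2]/[N:1](N)[N:9]=[C:6]=C`, drawn without formal charges and with two cumulated double bonds running from N9 over C6 to the methylene end. In both products N9-N1 drops to a single bond, and on path 1 the bond from N1 to the terminal amino nitrogen rises to a double bond. On path 2 the reacting atoms C2, C6, N9 and N1 form a ring of four atoms at the transition state.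

What would one expect from the structures alone? The forecaster reasoned that the shift to the neighbouring nitrogen would have to pass through a tighter cyclic arrangement than the shift to the middle nitrogen. It reasoned that the electrons left on the carbon would find no neutral outlet on path 1, and that the transition state would already carry part of the charge separation. Without any solvent, such a separation was expected to be costly. For path 2 the forecaster pictured a continuous flow of electrons, in which the departing carbon would at once be served by a new double bond to its nitrogen. The forecaster expected that path 2 would have the lower barrier, by a clear gap.

Before any energy is named, the convention: energies are given in electronic energy at ωB97M-V/def2-TZVP//B3LYP-D3(BJ)/def2-SVP in the gas phase, unless something else is named, and a barrier is counted from the minimum at the reactant end of the path. On the order of the two barriers, the blind forecast that path 2 would have the lower barrier holds: the barrier in electronic energy above the minimum at the reactant end of the path at ωB97M-V/def2-TZVP//B3LYP-D3(BJ)/def2-SVP in the gas phase on path 2, 70.1 kcal/mol, is lower than that on path 1, 87.8 kcal/mol. As to the size of the difference, the blind forecast of 15.0 kcal/mol for the gap by which path 2 would lie below the other, both barriers taken in electronic energy above the minimum at the reactant end of the path at ωB97M-V/def2-TZVP//B3LYP-D3(BJ)/def2-SVP in the gas phase, came out 2.7 kcal/mol too small.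

How do the two paths stand from their common zero? In the calculation the barrier in electronic energy above the minimum at the reactant end of the path at ωB97M-V/def2-TZVP//B3LYP-D3(BJ)/def2-SVP in the gas phase of path 2 lies 17.7 kcal/mol below that of path 1, and path 2 is favoured over path 1, of the paths computed. At the level of the geometries themselves, path 1 has a barrier of 81.7 kcal/mol in electronic energy above the minimum at the reactant end of the path at B3LYP-D3(BJ)/def2-SVP in the gas phase on path 1. Path 2 comes to a barrier of 67.7 kcal/mol in electronic energy above the minimum at the reactant end of the path at B3LYP-D3(BJ)/def2-SVP in the gas phase on path 2.

Where do the paths end? For the products, the reaction energy in electronic energy between the minima at the two ends of the path at ωB97M-V/def2-TZVP//B3LYP-D3(BJ)/def2-SVP in the gas phase on path 1, 60.0 kcal/mol, is higher than that on path 2, 17.7 kcal/mol.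

What do the saddle points look like? The optimised structure for path 1 shows lengths of 1.55 Å for C2-N9 and 1.79 Å for C6-C2 at the transition state of path 1. That for path 2 shows lengths of 1.51 Å for C2-N1 and 1.87 Å for C6-C2 at the transition state of path 2.

How far have the bonds come? Here the bond orders are of Wiberg's kind, in the IAO basis, at B3LYP-D3(BJ)/def2-SVP. By that count C2-N1 is further along than C6-C2 at the transition state of path 2. Set side by side, the two paths are about the same in the mean share of their change in bond order that the two forming and breaking bonds have made and the synchronicity, all at the transition state.

The bond that both paths break remains to be compared: C6-C2 at the transition state of path 2, 1.87 Å, is longer than that bond at the transition state of path 1, 1.79 Å. Does the C6-C2 distance at the transition state go along with the barrier here?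

In this pair the lower barrier in electronic energy above the minimum at the reactant end of the path at ωB97M-V/def2-TZVP//B3LYP-D3(BJ)/def2-SVP in the gas phase goes with the longer C6-C2 distance at the transition state.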